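`C=C/[CH:7]=[N+:8](/C)[O-:1].[CH:6]#[CH:4]`

Notes to self. On one partner, C7 carries a vinyl group and one hydrogen, N8 carries a methyl group and the formal positive charge, and O1 has the formal negative charge. The other partner is bare acetylene, with one hydrogen on each of C4 and C6 and no substituent at all. The step as drawn: `C=C/[CH:7]=[N+:8](/C)[O-:1].[CH:6]#[CH:4]>>C=C[C@@H:7]1[N:8](C)[O:1][CH:4]=[CH:6]1`.

As drawn, from left to right, this step is a 1,3-dipolar cycloaddition of a nitrone to an alkyne.

C7-C6 and O1-C4 form, and the new bonds close a five-membered ring of C7, N8, O1, C4 and C6. C7-N8 drops to a single bond, and C6-C4 drops to a double bond.

The forecaster pictured the barrier as the price of bending the linear alkyne and twisting the nitrone, paid back in part by early bonding overlap. It reasoned that acetylene would be a poor partner because no donor or acceptor group would narrow the frontier gap. It argued that alkynes should give higher barriers than alkenes because a linear unit would be harder to distort. The forecaster expected the vinyl group on C7 to raise the barrier a little, since its conjugation with the nitrone would be lost. For the reaction energy, the forecaster reasoned that two pi bonds would be traded for two sigma bonds. It expected the step to release more energy than the alkene case because a triple bond would become a double bond. It expected the lost vinyl conjugation to count against this.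

Convention for everything below: unless the sentence names something else, read every energy as electronic energy at ωB97M-V/def2-TZVP on geometries from B3LYP-D3(BJ)/def2-SVP in the gas phase and every barrier as measured from the separated molecules.

The saddle point stands at a barrier of 14.8 kcal/mol above the separated molecules, in electronic energy at ωB97M-V/def2-TZVP//B3LYP-D3(BJ)/def2-SVP in the gas phase. On the height of this climb, the blind forecast of 22.0 kcal/mol for the barrier in electronic energy above the separated molecules at ωB97M-V/def2-TZVP//B3LYP-D3(BJ)/def2-SVP in the gas phase proved 7.2 kcal/mol too high.

Now the kinds of energy, one at a time. Adding zero-point energy gives a barrier of 16.0 kcal/mol above the separated molecules, in electronic energy with zero-point energy at ωB97M-V/def2-TZVP//B3LYP-D3(BJ)/def2-SVP in the gas phase. Enthalpy gives a barrier of 15.0 kcal/mol above the separated molecules, in enthalpy at ωB97M-V/def2-TZVP//B3LYP-D3(BJ)/def2-SVP in the gas phase. Harmonic free energy gives a barrier of 26.3 kcal/mol above the separated molecules, in free energy (harmonic, 1 atm) at ωB97M-V/def2-TZVP//B3LYP-D3(BJ)/def2-SVP in the gas phase. Grimme's treatment of the low modes gives a barrier of 26.3 kcal/mol above the separated molecules, in free energy (low modes after Grimme, 1 atm) at ωB97M-V/def2-TZVP//B3LYP-D3(BJ)/def2-SVP in the gas phase. A standard state fixes the conditions at which each species' free energy is counted, and for dissolved species the convention is a fixed molar concentration in place of a fixed gas pressure. On that footing the low-mode free energy comes to a barrier of 24.4 kcal/mol above the separated molecules, in free energy (low modes after Grimme, 1 M) at ωB97M-V/def2-TZVP//B3LYP-D3(BJ)/def2-SVP in the gas phase.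

Next, the starting point. The minimum at the reactant end of the path is the complex of the two partners, a second zero for the count. From there the climb is a barrier of 19.9 kcal/mol above the complex of the two partners, in electronic energy at ωB97M-V/def2-TZVP//B3LYP-D3(BJ)/def2-SVP in the gas phase. The low-mode free energy from that zero is a barrier of 22.5 kcal/mol above the complex of the two partners, in free energy (low modes after Grimme, 1 atm) at ωB97M-V/def2-TZVP//B3LYP-D3(BJ)/def2-SVP in the gas phase.

The geometry method has a gap of its own between these two zeros. Counted from the complex of the two partners the barrier in electronic energy at B3LYP-D3(BJ)/def2-SVP in the gas phase is 7.0 kcal/mol higher than counted from the separated molecules. One caution: in a basis of this size each partner borrows the other's basis functions once the two are close, which lowers the complex and the transition state by a few kcal/mol against the separated molecules (basis-set superposition).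

Where does the step lead? The path ends with a reaction energy that comes to -40.6 kcal/mol between the minima at the two ends of the path, in electronic energy at ωB97M-V/def2-TZVP//B3LYP-D3(BJ)/def2-SVP in the gas phase. The geometry method has a reaction energy that comes to -36.6 kcal/mol between the minima at the two ends of the path, in electronic energy at B3LYP-D3(BJ)/def2-SVP in the gas phase. The two sides yield a reaction energy that comes to -45.8 kcal/mol between the separate, relaxed molecules of the two sides, in electronic energy at ωB97M-V/def2-TZVP//B3LYP-D3(BJ)/def2-SVP in the gas phase. The blind forecast of -45.0 kcal/mol for the reaction energy in electronic energy between the separate, relaxed molecules of the two sides at ωB97M-V/def2-TZVP//B3LYP-D3(BJ)/def2-SVP in the gas phase proved 0.8 kcal/mol too high, which counts as a hit.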